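Study notes on one step, kept so I can reread them later. The forecaster saw the structures, the bonds that change, the level, the medium and what was asked; it saw no number of the calculation. Here is the step as drawn: `C/[C:3](=[N:4]\C1OCCO1)[O:7][c:8]1ccccc1>>C[C:3]([N:4](C1OCCO1)[c:8]1ccccc1)=[O:7]`. The step drawn here, read from left to right, is a Chapman rearrangement.

Left side first. C3 carries a methyl group and is joined to O7 by a single bond and to N4 by a double bond. O7 carries the phenyl ring through its ipso carbon, C8. N4 carries a dioxolane ring through the carbon between the two ring oxygens. That ring has five atoms, three carbons and two oxygens, and it looks the same on both sides of the arrow. On the right side the phenyl ring hangs on N4 through C8, and O7 is double-bonded to C3 with no ring attached. So C8-N4 forms and C8-O7 breaks. In the same step O7-C3 rises to a double bond and C3-N4 drops to a single bond. The methyl group stays on C3. That leaves three questions: how high is the climb, how long are the two changing bonds at the transition state, and what does the transition state look like?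

The forecaster pictured C8 travelling across the unit in a cyclic arrangement with O7, C3, N4 and C8 all bonded or partly bonded at once. It reasoned that C8 would never come free. The forecaster reasoned that the lone pair on N4 would attack C8 as C8-O7 lengthened. The forecaster argued that an unactivated phenyl ring would resist this attack strongly. It reasoned that the cyclic geometry would give poor overlap for the attacking lone pair and the departing oxygen. These two features should set the barrier. The forecaster judged that neither the methyl group nor the dioxolane ring would offer conjugative help. It expected the amide to lie lower in energy than the starting material. It thought this would pull the transition state toward the reactant. The forecaster reasoned that the rigid cyclic arrangement would force the two changing bonds to comparable lengths with C8 between the heteroatoms. It expected C8-N4 to be slightly longer than C8-O7 at the transition state. The forecaster concluded that the transition state would be central.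

Now the calculation. The path has a single stage. For the height of the climb, energies are given in electronic energy at B3LYP-D3(BJ)/def2-TZVP//B3LYP-D3(BJ)/def2-SVP in the gas phase, unless something else is named, and a barrier is counted from the minimum at the reactant end of the path. Over the whole step the calculation has a reaction energy in electronic energy between the minima at the two ends of the path at B3LYP-D3(BJ)/def2-TZVP//B3LYP-D3(BJ)/def2-SVP in the gas phase that comes to -17.3 kcal/mol. Now the climb itself. With the saddle point and the minima on both sides kept as optimised at B3LYP-D3(BJ)/def2-SVP, the barrier in electronic energy above the minimum at the reactant end of the path in the gas phase comes to 40.7 kcal/mol at B3LYP-D3(BJ)/def2-SVP, 40.6 kcal/mol at B3LYP-D3(BJ)/6-31G(d), 43.6 kcal/mol at M06-2X/6-311+G(d,p), 41.4 kcal/mol at ωB97M-V/def2-TZVP and 40.7 kcal/mol at B3LYP-D3(BJ)/def2-TZVP. The blind forecast of 38.0 kcal/mol for the barrier in electronic energy above the minimum at the reactant end of the path at B3LYP-D3(BJ)/def2-TZVP//B3LYP-D3(BJ)/def2-SVP in the gas phase was 2.7 kcal/mol too low.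

What does a surrounding continuum do to the climb? Going from the gas phase to a conductor-like polarizable continuum model of acetonitrile at B3LYP-D3(BJ)/def2-SVP, in electronic energy, lowers the barrier, counted from the reactant at its lowest located minimum, by 1.4 kcal/mol. Switching model, going from the gas phase to the SMD (solvation model based on density) continuum model of acetonitrile at B3LYP-D3(BJ)/def2-SVP, in electronic energy, lowers the barrier, counted from the reactant at its lowest located minimum, by 1.7 kcal/mol. The other solvent comes next: going from the gas phase to a conductor-like polarizable continuum model of toluene at B3LYP-D3(BJ)/def2-SVP, in electronic energy, moves the barrier, counted from the reactant at its lowest located minimum, by 0.8 kcal/mol, which counts as about the same. And in its second model, going from the gas phase to the SMD (solvation model based on density) continuum model of toluene at B3LYP-D3(BJ)/def2-SVP, in electronic energy, moves the barrier, counted from the reactant at its lowest located minimum, by 0.8 kcal/mol, which counts as about the same.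

On to the geometry, starting on the oxygen side. The optimised reactant has a C8-O7 distance of 1.39 Å at the reactant end of the path. The saddle point has a C8-O7 distance of 1.72 Å at the transition state. The forecast of 1.90 Å for C8-O7 was 0.18 Å too long.

Now the nitrogen side. The optimised product has a C8-N4 distance of 1.43 Å at the product end of the path. The saddle point has a C8-N4 distance of 1.83 Å at the transition state. The forecast of 2.05 Å for C8-N4 was 0.22 Å too long.

Next, the electrons, with the definitions noted for later: the charges are IAO charges and the bond orders are of Wiberg's kind, in the IAO basis, at B3LYP-D3(BJ)/def2-SVP. The nitrogen carries a charge of -0.37 e on N4 at the reactant end of the path, and the saddle point gives a charge of -0.27 e on N4 at the transition state. The oxygen carries a charge of -0.32 e on O7 at the reactant end of the path, and the saddle point gives a charge of -0.39 e on O7 at the transition state. The migrating carbon carries a charge of 0.20 e on C8 at the reactant end of the path, and the saddle point gives a charge of 0.24 e on C8 at the transition state.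

The saddle point also has bond orders for all four bonds in the unit. The two bonds to the migrating carbon show C8-N4 with a bond order of 0.51 and C8-O7 with a bond order of 0.56. The two bonds to the central carbon show O7-C3 with a bond order of 1.30 and C3-N4 with a bond order of 1.53.

How far have the forming and breaking bonds come? C8-N4 has covered 52% of the way to its product bond order. Its partner comes next: C8-O7 has covered 43% of the way to its product bond order. On average the two forming and breaking bonds stand at 47% of their change in bond order, and the calculation gives a synchronicity of 0.91 at the transition state. The blind forecast that the transition state would be central holds: the saddle point is central.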